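What does it take for the acetyl group in this molecule to pass from one nitrogen to the other, and how far does the barrier depend on the method of calculation?

Good question, so start with the groups on the reacting atoms, as the reaction draws them: `C[Si](C)(C)C/[N:2]=[CH:7]/[N:6](C)[C:5](C)=O>>C[Si](C)(C)C[N:2]([C:5](C)=O)/[CH:7]=[N:6]/C`. As drawn, from left to right, this step is a 1,3-shift of an acyl group between the two nitrogens of an amidine.

Four atoms carry the change: N2, C7, N6 and C5. N2 bears a trimethylsilylmethyl group, which is a methylene carbon joined to a silicon atom with three methyl groups on it. That silicon stands one carbon away from N2 and takes part in none of the bond changes. N2 is joined to C7 by a double bond. C7 lies between the two nitrogens and carries one hydrogen, and a single bond joins it to N6. N6 bears a methyl group and the acetyl group, so it has three carbon neighbours, while N2 has two. The acetyl group is attached through C5, which carries a methyl group and a double bond to oxygen. Neither molecule has a ring as drawn.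

Now read across the arrow. The bond C5-N6 breaks and the new bond C5-N2 forms. In the same step, N6-C7 rises to a double bond and C7-N2 drops to a single bond. No atom enters or leaves, so the two molecules are isomers. In the product, N2 bears the acetyl group beside its trimethylsilylmethyl group, and N6 bears its methyl group and a double bond to C7.

Barriers from the reactant at its lowest located minimum, in electronic energy, in the gas phase, on geometries optimised at B3LYP-D3(BJ)/def2-SVP. The barrier of this step: 41.0 kcal/mol at M06-2X/def2-TZVP; 39.2 kcal/mol at ωB97M-V/def2-TZVP; the move, -1.8 kcal/mol. Its class, 30 steps computed alike, has a median of -1.8 kcal/mol for that change, with eight of ten from -2.0 kcal/mol to -1.3 kcal/mol: this step lies inside that span. In eight of ten or more of these steps the class's median, added to the barrier at M06-2X/def2-TZVP, gave the barrier at ωB97M-V/def2-TZVP to within 0.5 kcal/mol: on a next step of the class computed alike allow for that much. Held against this step: the sum, 39.2 kcal/mol, lies 0.0 kcal/mol from the barrier at ωB97M-V/def2-TZVP, 39.2 kcal/mol: inside the allowance.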